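`N#CC[CH:9]=[CH2:7].Clc1ccc([C:10](=[O:2])[O:1][OH:4])cc1>>N#CC[C@H:9]1[CH2:7][O:4]1.Clc1ccc([C:10]([OH:2])=[O:1])cc1`

`N#CC[CH:9]=[CH2:7].CC(C)[C:10](=[O:2])[O:1][OH:4]>>N#CC[C@@H:9]1[CH2:7][O:4]1.CC(C)[C:10]([OH:2])=[O:1]`

The two reactions drawn here belong to one class: read from left to right, each is an epoxidation of an alkene by a peracid (the Prilezhaev reaction).

The single change between the two structures stands on C10: the 4-chlorophenyl member has a 4-chlorophenyl ring there, the isopropyl member an isopropyl group. C10 is the carbonyl carbon of the peracid. It carries O2 as its carbonyl oxygen and O1 as its single-bonded oxygen; O1 is joined to O4, and O4 bears H4. The other molecule is the same nitrile in both members, a terminal alkene whose double bond runs between the methylene end C7 and C9, with a cyanomethyl group on C9.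

In both members three bonds form, C7-O4, C9-O4 and H4-O2, and two break, O4-O1 and O4-H4. C7-C9 drops to a single bond, O1-C10 rises to a double bond, and C10-O2 drops to a single bond. C10 itself forms and breaks no bond as drawn. The changed group is bound to C10, one atom away from O1 and O2, each of which gains or loses a bond.

In the products, O4 stands in a three-membered ring with C7 and C9, an epoxide with the cyanomethyl group on C9. The second product is a carboxylic acid in which O2 bears the former H4 and O1 is the carbonyl oxygen; C10 carries the 4-chlorophenyl ring in the 4-chlorophenyl member and the isopropyl group in the isopropyl member.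

The two barriers have one kind of zero: the separated molecules; no lower barrier is named where the two lie within 1.0 kcal/mol; both levels are asked on one set of geometries, optimised at B3LYP-D3(BJ)/def2-SVP; all barriers here are electronic energies in the gas phase.

At B3LYP-D3(BJ)/def2-SVP the calculation gives 14.9 kcal/mol for the 4-chlorophenyl member and 15.7 kcal/mol for the isopropyl member: the two lie 0.8 kcal/mol apart, too close to call.

The barriers at B3LYP-D3(BJ)/def2-TZVP are 16.5 kcal/mol for the 4-chlorophenyl member and 17.6 kcal/mol for the isopropyl member; the gap is 1.1 kcal/mol, and the lower barrier is the 4-chlorophenyl member's.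

Set against B3LYP-D3(BJ)/def2-SVP, B3LYP-D3(BJ)/def2-TZVP moves the 4-chlorophenyl member's barrier by +1.6 kcal/mol and the isopropyl member's by +1.9 kcal/mol; taken as the isopropyl member's barrier less the 4-chlorophenyl member's, the gap is +0.8 kcal/mol at B3LYP-D3(BJ)/def2-SVP and +1.1 kcal/mol at B3LYP-D3(BJ)/def2-TZVP, a move of 0.3 kcal/mol.

Over 551 counted pairs, made of 404 reactions of this class, the median size of a barrier's move is 1.8 kcal/mol, that of a gap's move 0.5 kcal/mol; 1.0 kcal/mol or less holds for eight of ten gaps; of the 390 pairs whose gap is called at B3LYP-D3(BJ)/def2-SVP, the order is kept at B3LYP-D3(BJ)/def2-TZVP by 355, turned round by none and too close to call for 35; this pair is among those counted.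

Should a further pair of this class come up, the gap at B3LYP-D3(BJ)/def2-SVP stands for the gap at B3LYP-D3(BJ)/def2-TZVP, give or take 1.0 kcal/mol in eight cases of ten; against a gap's 0.5 kcal/mol, a barrier's own median move is 1.8 kcal/mol: twice as much or more; the 1.0 kcal/mol comes from the spread of the gaps' moves and holds nothing of the error of either level.

With 0.3 kcal/mol, the move of this pair's gap lies within the 1.0 kcal/mol that eight of ten keep; too close to call at B3LYP-D3(BJ)/def2-SVP, the pair's order is called at B3LYP-D3(BJ)/def2-TZVP: the 4-chlorophenyl member has the lower barrier.

How often such an estimate holds was counted on some computed cases of the class; for further cases it may hold less often.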